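Take the bonds that change in `c1(ccc(C)cc1)-n1c(c2sc3[n:9]cc4c([nH]cc4)c3c2nc1)=O.[CH2:4]([Br:8])C=C>>c12c(sc3c1ncn(-c1ccc(cc1)C)c3=O)[n+:9]([CH2:4]C=C)cc1c2[nH]cc1.[Br-:8]`: N9-C4 forms and C4-Br8 breaks. In kind, the step is an SN2 attack on an alkyl halide by a pyridine-type nitrogen. Look at the atoms involved. N9 is a ring nitrogen of the substrate that bears no hydrogen, and C4 is the methylene carbon of the allyl bromide, the one carrying Br8. In the product, N9 carries the allyl group and a formal positive charge, and bromide appears as an anion. The ring N-H of the substrate stands unchanged on both sides. You have two neutral molecules on the left, then, and a cation and an anion on the right.

How high is the saddle point between these two sides? And when you say "the barrier", which kind of energy do you mean, and what is your zero? Let me give you the convention for this case: gas-phase electronic energy is meant, counted from the separated molecules, unless said otherwise. The neural network potential OrbMol v2 gave both energies and geometries. The calculation places the saddle point at a 27.2 kcal/mol barrier in electronic energy above the separate molecules. One initial conformer stands behind the barrier.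

Is that the only number you can quote? Turn now from the bare electronic energy to free energy. In the treatment of low modes after Grimme, each vibration's entropy lies between that of a harmonic oscillator and that of a free rotor, and the softer the vibration, the closer to the rotor, while zero-point energy and enthalpy stay harmonic. Free energy (low modes after Grimme, 1 atm and 298 K) instead of electronic energy raises the barrier from the separated molecules by 13.3 kcal/mol. Your second figure for the same saddle point is a 40.5 kcal/mol barrier in free energy above the separated molecules.

And from where do you count? You have two choices for two partners: the molecules apart, or the pair lying together. The electronic barrier is 6.8 kcal/mol higher from the complex of the two partners than from the separate molecules. For the same saddle point, you can also quote a 34.0 kcal/mol barrier in electronic energy above the complex of the two partners. Beside it stands the free-energy figure, a 34.5 kcal/mol barrier in free energy above the two partners' complex. The potential stands in for ωB97M-V in def2-TZVPD.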